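In `CC(=O)Oc1ccccc1-[n:2]1[n:9][n:7][c:1](C)[n:5]1>>CC(=O)Oc1ccccc1[N-:2][N+:5]#[C:1]C.[N:9]#[N:7]`, a benzene ring sits on N2 and a methyl group on C1. The step drawn here, read from left to right, is a loss of dinitrogen from a 2,5-disubstituted tetrazole to a nitrile imine.

What does the reactant hold? Its central ring is five-membered, with four nitrogen atoms and one carbon atom. Going round it from the substituted nitrogen, N2 is joined to N9, N9 to N7, N7 to C1, C1 to N5, and N5 closes the ring on N2. C1 therefore lies between N5 and N7, and N9 and N7 carry no substituent.

What lies beyond the ring? The benzene ring bears an acetoxy group on the carbon next to the one attached to N2. That ester group stands outside the bonds that change, and it appears unaltered on the right of the reaction.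

Which bonds change? Two bonds break: C1-N7 and N2-N9. These two breaks open the ring in two places and release N9 and N7 as one fragment. The N9-N7 bond survives and rises to a triple bond, giving dinitrogen, `N#N`. No bond forms between atoms that were unbonded in the reactant.

What remains of the ring? It leaves the open chain `C[C:1]#[N+:5][N-:2]c1ccccc1OC(C)=O`. What is new in it is the triple bond C1-N5, with a formal positive charge on N5 and a formal negative charge on N2. C1 keeps its methyl group, and N2 keeps its benzene ring.

Both barriers are electronic energies in the gas phase, counted from the reactant at its lowest located minimum, on geometries from B3LYP-D3(BJ)/def2-SVP. This step's barrier is 44.0 kcal/mol at M06-2X/def2-TZVP and 45.6 kcal/mol at ωB97M-V/def2-TZVP: it moves by +1.6 kcal/mol. Eight of ten of the 171 steps of its class computed alike show a move between +0.7 kcal/mol and +1.8 kcal/mol, with a median of +1.3 kcal/mol: this step lies inside that span. The barrier at M06-2X/def2-TZVP with the class's median added came within 0.6 kcal/mol of the barrier at ωB97M-V/def2-TZVP in eight of ten or more of these steps: allow for as much on a next step of the class. For this step too the sum came within the allowance: 45.3 kcal/mol, 0.3 kcal/mol from its barrier at ωB97M-V/def2-TZVP; taken as it is, the barrier at M06-2X/def2-TZVP misses that at ωB97M-V/def2-TZVP by 1.6 kcal/mol; this step is itself among the 171 steps counted.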